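`CO[C:2]#[CH:7].CCO[BH:3]OCC`

A methoxy group sits on C2 of the triple bond and a single hydrogen on C7, while B3 carries two ethoxy groups and the hydrogen H3: `CO[C:2]#[CH:7].CCO[BH:3]OCC>>CCO[B:3](OCC)[C:2](OC)=[CH2:7]`. The step drawn here, read from left to right, is a hydroboration of an alkyne by a free monomeric borane, boron and hydrogen adding to one side over four centres.

On the left stand two separate molecules. The first, `[CH:7]#[C:2]OC`, is a short terminal alkyne with its oxygen joined straight to the alkyne carbon C2. The second, `CCO[BH:3]OCC`, is a neutral boron compound in which B3 has three neighbours: two oxygens and H3. On the right stands one molecule, `[CH2:7]=[C:2](OC)[B:3](OCC)OCC`, an alkene. Two bonds form. C2-B3 is a new bond that joins boron to the carbon bearing the methoxy group, and C7-H3 is a new bond at the terminal carbon. One bond breaks: B3-H3 is lost, as H3 passes from B3 to C7. C2-C7 is drawn as a triple bond on the left and a double bond on the right. C7 is now a methylene end, with the former H3 beside its original hydrogen. C2 carries the methoxy oxygen, B3 and C7. B3 again has three neighbours, with C2 in the place of H3. No atom carries a formal charge on either side.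

All energies are electronic energies in the gas phase; reaction energies are differences between the separate, relaxed molecules of the two sides; the two levels differ in how the energy is computed, not in the structures: the geometries are those of B3LYP-D3(BJ)/def2-SVP. This step's reaction energy reads -55.8 kcal/mol at B3LYP/def2-SVP and -61.7 kcal/mol at B3LYP-D3(BJ)/def2-SVP: a shift of -5.9 kcal/mol. Within the class, over 155 counted steps, the shift has its median at -5.3 kcal/mol; -7.7 kcal/mol to -4.1 kcal/mol holds eight of ten; among those counted, this step lies inside that span. For a further step in this class, the reaction energy at B3LYP-D3(BJ)/def2-SVP is estimated as the one at B3LYP/def2-SVP less 5.3 kcal/mol, give or take 2.4 kcal/mol (how far that span reaches from its median); what the margin covers is the shift's spread among the counted steps, not the error of either level. Applied to this step, the rule turns -55.8 kcal/mol into -61.1 kcal/mol (less 5.3 kcal/mol); the calculation at B3LYP-D3(BJ)/def2-SVP has -61.7 kcal/mol; the difference, 0.6 kcal/mol, is inside the margin; taken over unchanged, the value at B3LYP/def2-SVP would lie 5.9 kcal/mol from the one at B3LYP-D3(BJ)/def2-SVP.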